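`O=C1C=CC(=O)[CH:1]=[C:4]1Cl.FC(F)(F)[C:7](=[O:9])[O:8][OH:5]>>O=C1C=CC(=O)[C@H:1]2[C@:4]1(Cl)[O:5]2.FC(F)(F)[C:7]([OH:9])=[O:8]`

`O=C1C=CC(=O)[CH:1]=[C:4]1Cl.C[C:7](=[O:9])[O:8][OH:5]>>O=C1C=CC(=O)[C@@H:1]2[C@@:4]1(Cl)[O:5]2.C[C:7]([OH:9])=[O:8]`

The pair shown is made of two reactions of a single class: from left to right as drawn, an epoxidation of an alkene by a peracid (the Prilezhaev reaction) each time.

Both reactions start from the same chlorinated quinone, a six-membered ring with two carbonyl groups. In that ring C4 carries the chlorine and C1 a hydrogen, and the ring double bond between these two atoms is the one that reacts. The partner on the left-hand side is a peracid in each case: in the trifluoromethyl member the peracid with a trifluoromethyl group, in the methyl member the peracid with a methyl group. On the right-hand side of each reaction stands the epoxide of the quinone, its oxygen O5 bridging C1 and C4, beside a carboxylic acid. The two drawings show mirror images of this epoxide, but each reaction gives both enantiomers. The right-hand side has the new bonds C4-O5, C1-O5 and H5-O9. The bonds O5-O8 and O5-H5 are gone. C4-C1 drops to a single bond, C7-O9 drops to a single bond, and O8-C7 rises to a double bond. The one group that is changed from one member to the other stands on C7: trifluoromethyl in the trifluoromethyl member, methyl in the methyl member. On the left-hand side it belongs to the peracid, on the right-hand side to the carboxylic acid. C7 is itself an atom whose bonds change, so on both sides the group sits directly on such an atom, in a different molecule from C1 and C4.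

Two reaction energies within 1.0 kcal/mol of each other are too close to call; otherwise the more negative one is named as the lower; structures are not part of the comparison: reactants and products are the gas-phase ones in both media; for both members the reaction energy is taken between the separate, relaxed molecules of the two sides, right-hand side less left-hand side; the four reaction energies are electronic energies, computed at B3LYP-D3(BJ)/def2-SVP.

The trifluoromethyl member has a reaction energy of -43.4 kcal/mol in the gas phase, the methyl member one of -39.8 kcal/mol: the trifluoromethyl member is lower in reaction energy by 3.6 kcal/mol.

The trifluoromethyl member's reaction energy in a conductor-like polarizable continuum model of toluene amounts to -45.0 kcal/mol, the methyl member's to -40.7 kcal/mol: a difference of 4.3 kcal/mol, and the trifluoromethyl member lies lower.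

Run the methyl member's reaction forwards and the trifluoromethyl member's backwards, on paper: the energy of that exchange is the methyl member's reaction energy less the trifluoromethyl member's.

Putting the conductor-like model of toluene in place of the gas phase shifts the trifluoromethyl member's reaction energy by -1.6 kcal/mol and the methyl member's by -0.9 kcal/mol; the difference was +3.6 kcal/mol and becomes +4.3 kcal/mol: a change of 0.7 kcal/mol.

In this class, where 570 pairs of 412 reactions are counted, a pair's difference changes by a median of 0.2 kcal/mol, against 1.5 kcal/mol for a reaction energy alone, both as sizes; in eight pairs out of ten the change is 0.5 kcal/mol or less; 314 pairs can be ranked in the gas phase, and in the conductor-like model of toluene the ranking is unchanged in 302, reversed in none and lost, as too close, in 12; that count includes this pair.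

Given a further pair from this class, no correction is applied: the difference in the gas phase is taken over in the conductor-like model of toluene, and eight times out of ten that misses by 0.5 kcal/mol or less; the lower member stays the lower in 302 of 314 pairs that can be ranked; the 0.2 kcal/mol of a difference compares with 1.5 kcal/mol for a reaction energy on its own: at least double; the accuracy of the continuum model is not what these counts test.

This pair: a change of 0.7 kcal/mol in the difference, outside the 0.5 kcal/mol that covers eight pairs in ten; in the gas phase as in the conductor-like model of toluene, the lower reaction energy belongs to the trifluoromethyl member.

How often such an estimate holds was counted on some computed cases of the class; for further cases it may hold less often.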